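What can be read off before any energy is named? The step as drawn is `C/[C:10]([CH3:5])=[C:7](\C)[CH-:9][N+:6]#[C:8]c1ccc(Br)cc1>>C[C:10](=[CH2:5])/[C:7](C)=[CH:9]\[N:6]=[CH:8]\c1ccc(Br)cc1`. C8, the carbon that receives the hydrogen, carries a benzene ring with a bromine atom opposite the point of attachment. Its neighbour N6 bears the formal positive charge, and C9, on the other side of N6, bears the formal negative charge and one hydrogen. C7 carries a methyl group. C10 carries two methyl groups, and one of them is C5, the carbon that gives up H5.

As drawn, from left to right, this step is a [1,6] shift of hydrogen from a methyl group, cis to the dipole on the far carbon of the vinyl group, to the nitrile carbon of a C-vinyl nitrile ylide, giving a 2-azatriene.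

What has to change? H5-C5 breaks and H5-C8 forms. In the drawing, C5-C10 rises to a double bond, C10-C7 drops to a single bond, C7-C9 rises to a double bond and N6-C8 drops from a triple to a double bond. The product as drawn carries no formal charges.

How high is the barrier to this shift, and how far does that number depend on the level chosen? Any single figure invites the question of what stands behind it. The saddle point and the minima on both sides were optimised at B3LYP-D3(BJ)/def2-SVP, and every other level here is a single point on those geometries. For what comes next, the level is B3LYP-D3(BJ)/def2-SVP in the gas phase, the energies are given in electronic energy and a barrier is counted from the reactant at its lowest located minimum, unless something else is named. The calculation gives a barrier of 11.5 kcal/mol above the reactant at its lowest located minimum, in electronic energy at B3LYP-D3(BJ)/def2-SVP in the gas phase. What number appears once the basis set is changed? The first single point yields a barrier of 12.9 kcal/mol above the reactant at its lowest located minimum, in electronic energy at B3LYP-D3(BJ)/def2-TZVP//B3LYP-D3(BJ)/def2-SVP in the gas phase. And with another functional and another basis set? The second single point comes to a barrier of 14.1 kcal/mol above the reactant at its lowest located minimum, in electronic energy at M06-2X/6-31G(d)//B3LYP-D3(BJ)/def2-SVP in the gas phase.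

Does the energy of the product against the reactant depend on the level as well? The optimised structures have a reaction energy of -25.6 kcal/mol between the reactant and the product, each at its lowest located minimum, in electronic energy at B3LYP-D3(BJ)/def2-SVP in the gas phase. The first single point brings a reaction energy of -25.9 kcal/mol between the reactant and the product, each at its lowest located minimum, in electronic energy at B3LYP-D3(BJ)/def2-TZVP//B3LYP-D3(BJ)/def2-SVP in the gas phase. From the second comes a reaction energy of -28.3 kcal/mol between the reactant and the product, each at its lowest located minimum, in electronic energy at M06-2X/6-31G(d)//B3LYP-D3(BJ)/def2-SVP in the gas phase.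

What remains to be known is the size of each difference in the barrier, taken against the level of the geometries and in the same order.

Set against B3LYP-D3(BJ)/def2-SVP, B3LYP-D3(BJ)/def2-TZVP//B3LYP-D3(BJ)/def2-SVP raises the barrier, counted from the reactant at its lowest located minimum, by 1.4 kcal/mol; both barriers are in electronic energy in the gas phase. Set against B3LYP-D3(BJ)/def2-SVP, M06-2X/6-31G(d)//B3LYP-D3(BJ)/def2-SVP raises the barrier, counted from the reactant at its lowest located minimum, by 2.6 kcal/mol; both barriers are in electronic energy in the gas phase.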